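`CCc1ccc[n:3][c:2]1[N:7]=[N+:5]=[N-:8]>>CCc1ccc[n:3]2[c:2]1[n:7][n:5][n:8]2`

`CC(C)(C)c1ccc[n:3][c:2]1[N:7]=[N+:5]=[N-:8]>>CC(C)(C)c1ccc[n:3]2[c:2]1[n:7][n:5][n:8]2`

As drawn, from left to right, either reaction is an azide-tetrazole ring closure.

In both reactions the reacting core is the same: a pyridine ring whose nitrogen, N3, is bonded to C2, and an azide group on C2, a chain of three nitrogens. N7 is the azide nitrogen attached to C2, N5 is the central nitrogen with a formal positive charge, and N8 is the terminal nitrogen with a formal negative charge. In the ethyl member and the tert-butyl member alike, the bond that forms is N3-N8, between the ring nitrogen and the terminal azide nitrogen, and no bond breaks. C2-N7 gains double-bond character. The closure joins N3, C2, N7, N5 and N8 into a five-membered ring. The one group that is changed is the alkyl substituent: an ethyl group in the ethyl member, a tert-butyl group in the tert-butyl member. It stands on the ring carbon next to C2, an unlabelled atom that neither gains nor loses a bond and lies two bonds from N3. Each product is a bicycle: a tetrazole ring of four nitrogens and C2, fused to the six-membered ring at N3 and C2, drawn with no formal charges and with the alkyl substituent still on the carbon next to C2.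

No structure is optimised anew in the solvent model: the geometries are the gas-phase ones; for either member a barrier is the height above the reactant at its lowest located minimum; which barrier is the lower is said only for gaps over 1.0 kcal/mol; the numbers compared are electronic energies at B3LYP-D3(BJ)/def2-SVP.

In the gas phase, the ethyl member has a barrier of 19.5 kcal/mol and the tert-butyl member one of 18.3 kcal/mol; the tert-butyl member's is the lower by 1.2 kcal/mol.

The barriers in a conductor-like polarizable continuum model of acetonitrile are 18.5 kcal/mol for the ethyl member and 17.7 kcal/mol for the tert-butyl member; the gap, 0.8 kcal/mol, is too close to call.

Between the gas phase and the conductor-like model of acetonitrile the two barriers move by -1.0 kcal/mol (the ethyl member) and -0.6 kcal/mol (the tert-butyl member): the gap (the tert-butyl member's barrier less the ethyl member's) goes from -1.2 kcal/mol to -0.8 kcal/mol and so moves by 0.4 kcal/mol.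

Across 424 counted pairs of 368 reactions in this class, the same change of medium moves a barrier by 1.0 kcal/mol in the median and a pair's gap by 0.3 kcal/mol, sizes without sign; eight of ten gaps move by 0.5 kcal/mol or less; counted over the 82 pairs whose gap is called in the gas phase: the same order in the conductor-like model of acetonitrile in 59, the other order in none, too close to call in 23; this pair is among those counted.

With a further pair of the class in view, the gap in the conductor-like model of acetonitrile is usually found within 0.5 kcal/mol of the gap in the gas phase; against a gap's 0.3 kcal/mol, a barrier's own median move is 1.0 kcal/mol: twice as much or more; these numbers are on the change of medium alone, not on how true the continuum model is.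

Worked on this pair: a move of 0.4 kcal/mol, within the allowance of 0.5 kcal/mol; the pair's order, called in the gas phase, comes too close to call in the conductor-like model of acetonitrile.

How often such an estimate holds was counted on some computed cases of the class; for further cases it may hold less often.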